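`[H]/N=[CH:3]/[CH2:5]/[N:6]=[N:9]/C`

Start with what sits on the reacting atoms. C3 is the carbon of an imine group and carries one hydrogen. C5 is a methylene group, joined to C3 on one side and to N6 on the other. N6 is double-bonded to N9, and N9 bears a methyl group. That is the whole molecule, a short open chain with no ring in it. Here is the reaction as drawn: `[H]/N=[CH:3]/[CH2:5]/[N:6]=[N:9]/C>>[H]/N=[CH:3]/[N:9](C)[N:6]=[CH2:5]`.

Compare the two sides atom by atom. The imine group has moved from C5 to N9. N9 keeps its methyl group, so N9 now has three neighbours: C3, N6 and the methyl carbon. C5 stays a methylene group, now at the end of a double bond to N6. In terms of bonds, C3-N9 forms and C5-C3 breaks; C5-N6 rises to a double bond and N6-N9 drops to a single bond. All of these lie among C3, C5, N6 and N9, and at the transition state the reacting atoms form a ring of four atoms.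

So you have two questions to carry along the path. Where does the transition state lie? And do C3-N9 and C5-C3 change together or one after the other?

Let us walk from the reactant end towards the product end. What follows is electronic energy at B3LYP-D3(BJ)/def2-SVP in the gas phase wherever nothing else is named, with each barrier counted from the minimum at the reactant end of the path. Bond orders are Wiberg bond orders in the IAO basis. Keep your eye on two pairs of atoms: C3 and N9, where the new bond forms, and C5 and C3, where the old one breaks. Look at those pairs on the climb: at 24% of the stretch of the path in which the bonds change the electronic energy at B3LYP-D3(BJ)/def2-SVP in the gas phase is 37.8 kcal/mol above the minimum at the reactant end of the path, with C3-N9 at 1.91 Å (bond order 0.26), C5-C3 at 1.57 Å (0.95).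

Now go on to the top of the climb. Where does it come? The transition state comes at 55% of the stretch of the path in which the bonds change, and judged by how far the bond changes have come, the transition state is central. At the transition state, look at the same two pairs again: at 55% of the stretch of the path in which the bonds change the electronic energy at B3LYP-D3(BJ)/def2-SVP in the gas phase is 53.8 kcal/mol above the minimum at the reactant end of the path, with C3-N9 at 1.56 Å (bond order 0.76), C5-C3 at 1.76 Å (0.68). At 55% of that stretch the path is not yet at its end: the energy there lies 64.2 kcal/mol above the minimum at the product end of the path. The calculation gives the step a -10.4 kcal/mol reaction energy in electronic energy between the minima at the two ends of the path at B3LYP-D3(BJ)/def2-SVP in the gas phase.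

How high is the climb, then? In the calculation it comes out as a 53.8 kcal/mol barrier in electronic energy above the minimum at the reactant end of the path at B3LYP-D3(BJ)/def2-SVP in the gas phase. Beside it stands a 56.3 kcal/mol barrier in electronic energy above the minimum at the reactant end of the path at ωB97M-V/def2-TZVP//B3LYP-D3(BJ)/def2-SVP in the gas phase.

Back to the second question. Take C3-N9 and C5-C3 each by itself: where along the stretch does each one reach the middle of its change? C3-N9 is half changed at 44% of the stretch of the path in which the bonds change, and C5-C3 is half changed at 63% of that stretch. And at the transition state, which of the two has come further? At the transition state, C5-C3 is less advanced than C3-N9. One thing remains to ask: how many stages does the path have? The path has a single stage.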